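The diazo compound `COc1ccc([CH:6]=[N+:3]=[N-:9])cc1` is the same in both reactions: its carbon C6 carries one hydrogen and a benzene ring with a methoxy group at the opposite end, and C6 is bound to N3, which is bound to the terminal nitrogen N9. The alkyne `[CH:2]#[C:1]CC(F)(F)F` has a hydrogen on its terminal carbon C2 and a methylene on C1, and that methylene carries a trifluoromethyl group. In `[CH:2]#[C:1]COC(F)(F)F` the methylene on C1 carries a trifluoromethoxy group.

The trifluoromethyl reaction is drawn as `COc1ccc([CH:6]=[N+:3]=[N-:9])cc1.FC(F)(F)C[C:1]#[CH:2]>>COc1ccc([C@@H:6]2[N:3]=[N:9][CH:2]=[C:1]2CC(F)(F)F)cc1`. Two bonds form, C6-C1 and N9-C2, and a ring of five atoms closes through C6, N3, N9, C2 and C1. The trifluoromethoxy reaction gives the same ring, `COc1ccc([C@@H]2N=NC=C2COC(F)(F)F)cc1`.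

Where does the change sit? An oxygen stands between the methylene and the trifluoromethyl carbon. Between the changed group and the reacting carbon C1 stands the methylene.

What should that do to the barrier? The forecaster reasoned that neither group was conjugated with the triple bond, and it expected their influence to pass through one saturated carbon. It reasoned that the oxygen on the methylene should pull density from the triple bond slightly more than the trifluoromethyl group would. That would make the trifluoromethoxy alkyne marginally the better electrophile toward the diazo carbon. The two barriers should then lie very close, with the trifluoromethoxy case slightly the lower, and the forecaster judged that they would count as the same.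

The level is ωB97M-V/def2-TZVP//B3LYP-D3(BJ)/def2-SVP in the gas phase, the energies are given in electronic energy and a barrier is counted from the separated molecules, unless something else is named. For the pair of barriers, the blind forecast that the two barriers would come out about the same does not hold: the barrier in electronic energy above the separated molecules at ωB97M-V/def2-TZVP//B3LYP-D3(BJ)/def2-SVP in the gas phase for the trifluoromethyl member, 13.9 kcal/mol, is higher than that for the trifluoromethoxy member, 12.8 kcal/mol. The blind forecast of 0.5 kcal/mol for the gap between the two barriers in electronic energy above the separated molecules at ωB97M-V/def2-TZVP//B3LYP-D3(BJ)/def2-SVP in the gas phase came out 0.6 kcal/mol too small. In the calculation, the barrier in electronic energy above the separated molecules at ωB97M-V/def2-TZVP//B3LYP-D3(BJ)/def2-SVP in the gas phase of the trifluoromethoxy member lies 1.1 kcal/mol below that of the trifluoromethyl member.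

What do the two saddle points look like? For the state of the bonds there, by bond order is meant the Wiberg bond order in the IAO basis, at B3LYP-D3(BJ)/def2-SVP. The side chain hangs on C1. The bond to ask about next is C6-C1, with N9-C2 beside it. C6-C1 and N9-C2 are about equally far along at the transition state of the trifluoromethyl member. C6-C1 and N9-C2 are about equally far along at the transition state of the trifluoromethoxy member. Across the pair, the two members are about the same in the mean share of their change in bond order that the two forming bonds have made, the share of its change in bond order that C6-C1 has made, the share of its change in bond order that N9-C2 has made and the synchronicity, all at the transition state. On the position along the path, the transition state is early in both members.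

Where does the step end? Once the ring has closed, the reaction energy in electronic energy between the separate, relaxed molecules of the two sides at ωB97M-V/def2-TZVP//B3LYP-D3(BJ)/def2-SVP in the gas phase for the trifluoromethyl member, -55.6 kcal/mol, and that for the trifluoromethoxy member, -56.4 kcal/mol, are about the same.

Recounted at the level of the geometries, the barrier in electronic energy above the separated molecules at B3LYP-D3(BJ)/def2-SVP in the gas phase for the trifluoromethyl member, 9.3 kcal/mol, and that for the trifluoromethoxy member, 8.7 kcal/mol, are about the same.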